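The question is what barrier the step `CC[N:7]=[N+:1]=[N-:6].C[C:4](C(=O)C(F)(F)F)=[CH2:9]>>CC[N:7]1[N:1]=[N:6][CH2:9][C@:4]1(C)C(=O)C(F)(F)F` has and how that number moves with the level of theory. In the azide, N7 bears the ethyl group, N1 is the central nitrogen with the formal positive charge, and N6 is the bare terminal nitrogen with the formal negative charge. In the alkene, C4 bears a methyl group and a trifluoroacetyl group, while C9 is an unsubstituted methylene end.

As drawn, from left to right, this step is a 1,3-dipolar cycloaddition of an azide to an alkene.

Two bonds form, N7-C4 and N6-C9. C4-C9 drops to a single bond, and so does N7-N1. The drawn product holds a five-membered ring.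

The forecaster reasoned that the trifluoroacetyl group on C4 would pull electron density out of the double bond. It thought the small C9 end would help as well. A low barrier should suffer from the methyl group on C4 and from the bending that the azide would need. The forecaster concluded that the barrier should lie somewhat below that of a simple alkene with an alkyl azide. For the overall energy, the forecaster reasoned that two pi bonds would give way to two sigma bonds. It expected the new quaternary carbon and the lost conjugation of the carbonyl group to trim that gain. The step should still be clearly downhill.

For the energies, what follows is electronic energy at ωB97M-V/def2-TZVP on geometries from B3LYP-D3(BJ)/def2-SVP in the gas phase wherever nothing else is named, with each barrier counted from the separated molecules. The calculation assigns this step a 16.7 kcal/mol barrier in electronic energy above the separated molecules at ωB97M-V/def2-TZVP//B3LYP-D3(BJ)/def2-SVP in the gas phase. On the height of this saddle point, the blind forecast of 19.0 kcal/mol for the barrier in electronic energy above the separated molecules at ωB97M-V/def2-TZVP//B3LYP-D3(BJ)/def2-SVP in the gas phase was 2.3 kcal/mol too high.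

Now the same geometries at the other levels: the barrier in electronic energy above the separated molecules in the gas phase, always with the saddle point and the minima on both sides as optimised at B3LYP-D3(BJ)/def2-SVP, comes to 9.1 kcal/mol at B3LYP-D3(BJ)/def2-SVP, 8.2 kcal/mol at B3LYP-D3(BJ)/6-31G(d), 8.5 kcal/mol at PBE0-D3(BJ)/def2-SVP and 16.7 kcal/mol at ωB97M-V/def2-TZVP. Set against the level of the geometries, going from B3LYP-D3(BJ)/def2-SVP to B3LYP-D3(BJ)/6-31G(d)//B3LYP-D3(BJ)/def2-SVP, in electronic energy in the gas phase, moves the barrier, counted from the separated molecules, by 0.9 kcal/mol, which counts as about the same. Next, going from B3LYP-D3(BJ)/def2-SVP to PBE0-D3(BJ)/def2-SVP//B3LYP-D3(BJ)/def2-SVP, in electronic energy in the gas phase, moves the barrier, counted from the separated molecules, by 0.6 kcal/mol, which counts as about the same.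

The step leads to a reaction energy in electronic energy between the minima at the two ends of the path at ωB97M-V/def2-TZVP//B3LYP-D3(BJ)/def2-SVP in the gas phase that comes to -19.9 kcal/mol. The geometry level has a reaction energy in electronic energy between the minima at the two ends of the path at B3LYP-D3(BJ)/def2-SVP in the gas phase that comes to -15.2 kcal/mol. The separate molecules have a reaction energy in electronic energy between the separate, relaxed molecules of the two sides at ωB97M-V/def2-TZVP//B3LYP-D3(BJ)/def2-SVP in the gas phase that comes to -26.1 kcal/mol. The blind forecast of -27.0 kcal/mol for the reaction energy in electronic energy between the separate, relaxed molecules of the two sides at ωB97M-V/def2-TZVP//B3LYP-D3(BJ)/def2-SVP in the gas phase was 0.9 kcal/mol too low, which counts as a hit.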